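What does it cost a hydroxyl group and a nitrogen to trade places between two neighbouring carbons? The step as drawn is `C[CH:9]([OH:8])[CH:4](O)[N:3](O)O>>C[CH:9]([N:3](O)O)[CH:4](O)[OH:8]`. Start with the left side. C9 carries a methyl group, a hydrogen and the hydroxyl oxygen O8. Its neighbour C4 carries a hydrogen, a second hydroxyl group and N3, and N3 bears two hydroxyl groups of its own. On the right, N3 sits on C9, and C4 holds two hydroxyl groups, one of them through O8. Four bonds are involved: C9-O8 breaks, C4-N3 breaks, C9-N3 forms and C4-O8 forms.

I want to know three things from a drawing like this. Do both groups let go of their carbons at the same pace, or does one lead? Does the swap pass through an intermediate? And how high is the pass?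

At the transition state the reacting atoms form a ring of four atoms, and the optimised structure has 2.27 Å for C9-N3 and 1.94 Å for C4-O8 and 1.85 Å for C9-O8 and 2.49 Å for C4-N3 at the transition state. The two breaking bonds started from a C9-O8 distance of 1.42 Å at the reactant end of the path and a C4-N3 distance of 1.47 Å. The two new bonds end up with a C9-N3 distance of 1.48 Å at the product end of the path and a C4-O8 distance of 1.39 Å.

How far has each bond travelled at the saddle point? For this, the bond orders are of Wiberg's kind, in the IAO basis and the charges are IAO charges, at B3LYP-D3(BJ)/def2-SVP. Among the breaking bonds, C4-N3 has made 86% of its change in bond order at the transition state, while C9-O8 has made 55% of its change in bond order. Among the forming bonds, C4-O8 has made 35% of its change in bond order, while C9-N3 has made 24% of its change in bond order. As for the sequence, along the path C4-N3 changes before C4-O8, and along the path C9-N3 lags behind C4-N3. Taking the four bonds as a set, on average the four forming and breaking bonds stand at 50% of their change in bond order at the transition state, and the saddle point is central. That leaves the intermediate: the path runs in one stage.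

Which end of the opening carbon-nitrogen bond takes up the electrons? For nitrogen, the calculation has 0.06 e on N3 at the reactant end of the path, and then -0.20 e on N3 at the transition state. For the carbon it is leaving, the figures are 0.16 e on C4 at the reactant end of the path, and then 0.27 e on C4 at the transition state.

Now the price of the swap. The level is ωB97M-V/def2-TZVP//B3LYP-D3(BJ)/def2-SVP in the gas phase and the energies are given in electronic energy, unless something else is named; a barrier is counted from the minimum at the reactant end of the path. In the calculation, the swap has to pass a barrier in electronic energy above the minimum at the reactant end of the path at ωB97M-V/def2-TZVP//B3LYP-D3(BJ)/def2-SVP in the gas phase that comes to 96.8 kcal/mol. Where does it finish? The computed step ends with a reaction energy in electronic energy between the minima at the two ends of the path at ωB97M-V/def2-TZVP//B3LYP-D3(BJ)/def2-SVP in the gas phase that comes to 1.0 kcal/mol.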